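`COC(=O)[N-:4]/[N+:1](C)=[N:9]/C.C[CH:8]=[CH2:3]`

What has to happen to N9-C8, N4-C3, N9-N1 and C8-C3 in `COC(=O)[N-:4]/[N+:1](C)=[N:9]/C.C[CH:8]=[CH2:3]>>COC(=O)[N:4]1[N:1](C)[N:9](C)[C@H:8](C)[CH2:3]1`?

As drawn, from left to right, this step is a 1,3-dipolar cycloaddition of an azimine to an alkene.

Two bonds have to be made: N9-C8 and N4-C3. N9-N1 drops to a single bond, and C8-C3 drops to a single bond. The azimine `C/[N:9]=[N+:1](\C)[N-:4]C(=O)OC` is an open chain of three nitrogen atoms, N4, N1 and N9. N4, at one end, bears the formal negative charge and the methoxycarbonyl group. N1, the middle atom, bears the formal positive charge and a methyl group. N9, at the other end, bears a methyl group and is joined to N1 by the double bond. The alkene is propene, `[CH2:3]=[CH:8]C`. Its inner carbon C8 bears a methyl group and one hydrogen, and its methylene end C3 bears two hydrogens. The methyl-bearing nitrogen end N9 thus bonds to the methyl-bearing carbon C8, and the acylated nitrogen end N4 bonds to the methylene end C3. What is new in the product `COC(=O)[N:4]1[CH2:3][C@@H:8](C)[N:9](C)[N:1]1C` is a five-membered ring of three nitrogen atoms and two carbon atoms, free of formal charges, in which C8 is a stereocentre.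

B3LYP-D3(BJ)/def2-SVP for energies, geometries and harmonic frequencies alike, ideal gases at 298.15 K and 1 atm each; in this class two molecules meet at the saddle point, and barriers count from the separated molecules. The path computed for this step runs through the endo saddle point.

To the electronic barrier are added the changes in zero-point energy and thermal enthalpy and the entropy term, which is minus the temperature times the change in entropy.

For this step the calculation gives 6.7 kcal/mol in electronic energy and 21.6 kcal/mol in free energy: its correction is +14.9 kcal/mol.

+14.0 kcal/mol is the entropy term by itself: where two molecules moved and turned freely, one unit does so at the saddle point, and the rest has become vibration.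

+15.4 kcal/mol is the median correction over 198 of the class's steps, and +14.1 kcal/mol to +16.4 kcal/mol holds four in five of them; the step told here lies inside that range.

With 15.4 kcal/mol added, the electronic barrier met the barrier in free energy within 1.3 kcal/mol in at least four of five counted steps; the same serves for a further step of the class.

The rule's answer for this step is 22.1 kcal/mol, the calculated barrier 21.6 kcal/mol; they part by 0.5 kcal/mol: inside the margin.

How often such an estimate holds was counted on some computed cases of the class; for further cases it may hold less often.

B3LYP-D3(BJ)/def2-SVP puts this step's electronic barrier too low: on the same geometries ωB97M-V/def2-TZVP gives 14.2 kcal/mol.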